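`Br/[CH:4]=[CH:5]/[CH:6]=[CH2:3].CNC(=O)[CH:1]=[CH2:9]`

The question: when a bromine-bearing diene adds to an alkene that carries a carbonyl group, how high is the barrier for each of five groups on the alkene, and which other quantity changes from member to member along with it?

The one position that varies is the group on C1, and five groups are tried there: methylcarbamoyl in `[CH2:9]=[CH:1]C(=O)NC`, methoxycarbonyl in `[CH2:9]=[CH:1]C(=O)OC`, formyl in `[CH2:9]=[CH:1]C=O`, dimethylcarbamoyl in `[CH2:9]=[CH:1]C(=O)N(C)C` and carbamoyl in `[CH2:9]=[CH:1]C(N)=O`. The other reactant stays the same throughout: the diene `[CH2:3]=[CH:6]/[CH:5]=[CH:4]/Br`, whose four carbons run C3, C6, C5, C4, with bromine on C4. C3 is the methylene end of the diene, and C9 is the methylene end of the alkene, whose other carbon is C1. Written out for the methylcarbamoyl member, the step is `Br/[CH:4]=[CH:5]/[CH:6]=[CH2:3].CNC(=O)[CH:1]=[CH2:9]>>CNC(=O)[C@H:1]1[C@@H:4](Br)[CH:5]=[CH:6][CH2:3][CH2:9]1`.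

In every member two bonds form, C3-C9 and C4-C1, in the same step. The reacting atoms form a ring of six atoms at the transition state: C1, C9, C3, C6, C5 and C4. Within that ring C6-C5 rises to a double bond, while C3-C6, C5-C4 and C9-C1 each drop to a single bond. No bond breaks and no atom leaves: the bromine stays on C4, and the group stays on C1. The transition state of the methylcarbamoyl member is endo, with the amide carbonyl group s-cis to the reacting double bond C9-C1. The product, drawn for the methylcarbamoyl member as `CNC(=O)[C@@H]1CCC=C[C@@H]1Br`, is a six-membered ring with one double bond, and its bromine and its group stand on neighbouring ring carbons.

What differs sits one bond away from the reacting atoms. In all five members C1 is bonded to a carbonyl carbon outside the ring of reacting atoms, and the change lies on the other side of that carbonyl carbon. In the formyl member it bears hydrogen, in the methoxycarbonyl member it bears the oxygen of a methoxy unit, and in the remaining three it bears nitrogen. Those three form one family: the nitrogen carries two hydrogens in the carbamoyl member, one hydrogen and one methyl in the methylcarbamoyl member, and two methyls in the dimethylcarbamoyl member. Each step along that family replaces one hydrogen on nitrogen by a methyl, and this is the only change among the three. The attachment point C1 is an end of the new bond C4-C1, and it is also bonded to C9, an end of the new bond C3-C9. C4-C1 joins the two carbons that bear substituents, whereas C3-C9 joins two methylene ends.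

How high is the barrier in each member? For the energies, the level is ωB97M-V/def2-TZVP//B3LYP-D3(BJ)/def2-SVP in the gas phase and the energies are given in electronic energy, unless something else is named; a barrier is counted from the separated molecules. Side by side, the barrier in electronic energy above the separated molecules at ωB97M-V/def2-TZVP//B3LYP-D3(BJ)/def2-SVP in the gas phase for the methylcarbamoyl member, 16.0 kcal/mol, and that for the methoxycarbonyl member, 16.7 kcal/mol, are about the same. The next pair is the formyl and dimethylcarbamoyl members: the barrier in electronic energy above the separated molecules at ωB97M-V/def2-TZVP//B3LYP-D3(BJ)/def2-SVP in the gas phase for the formyl member, 16.2 kcal/mol, and that for the dimethylcarbamoyl member, 15.4 kcal/mol, are about the same. That leaves a barrier for the carbamoyl member of 16.0 kcal/mol in electronic energy above the separated molecules at ωB97M-V/def2-TZVP//B3LYP-D3(BJ)/def2-SVP in the gas phase. The five members cover a range of 1.3 kcal/mol between the lowest and the highest value of the barrier in electronic energy above the separated molecules at ωB97M-V/def2-TZVP//B3LYP-D3(BJ)/def2-SVP in the gas phase in the series. Beside it stands a range of 1.3 kcal/mol between the lowest and the highest value of the barrier in electronic energy above the separated molecules at B3LYP-D3(BJ)/def2-SVP in the gas phase in the series.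

Now the other quantities, one at a time. Does the reaction energy change along with the barrier? In rising order of the reaction energy in electronic energy between the separate, relaxed molecules of the two sides at ωB97M-V/def2-TZVP//B3LYP-D3(BJ)/def2-SVP in the gas phase: the methoxycarbonyl member, -49.0 kcal/mol, and the methylcarbamoyl member, -49.0 kcal/mol, and the carbamoyl member, -48.7 kcal/mol, and the dimethylcarbamoyl member, -48.7 kcal/mol, about the same; the formyl member, -47.0 kcal/mol.

The next quantities concern the bonds at the saddle point. By bond order is meant the Wiberg bond order in the IAO basis, at B3LYP-D3(BJ)/def2-SVP. Where on the path does the saddle point stand? The transition state is early in all five members.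

How far has each of the two new bonds come? Take to begin with the bond between the two substituted carbons, the one that touches the varied position directly. In rising order of the share of its change in bond order that C4-C1 has made at the transition state: the formyl member, 19%; the methoxycarbonyl member, 25%, and the carbamoyl member, 26%, and the dimethylcarbamoyl member, 27%, and the methylcarbamoyl member, 27%, about the same. The bond between the two methylene ends comes next. For the formyl and methoxycarbonyl groups, C3-C9 stands at 47% of its change in bond order at the transition state of the formyl member, and C3-C9 stands at 46% of its change in bond order at the transition state of the methoxycarbonyl member. For the three groups with nitrogen, C3-C9 stands at 47% of its change in bond order at the transition state of the dimethylcarbamoyl member, C3-C9 stands at 44% of its change in bond order at the transition state of the carbamoyl member, and C3-C9 stands at 44% of its change in bond order at the transition state of the methylcarbamoyl member.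

Which of the two new bonds has come further within a single member? Take the formyl member, with hydrogen on its carbonyl carbon, and the methylcarbamoyl member, with nitrogen there. C3-C9 is further along than C4-C1 at the transition state of the formyl member, and at the transition state of the methylcarbamoyl member, C4-C1 is less advanced than C3-C9. For these two members, on average the two forming bonds stand at 33% of their change in bond order at the transition state of the formyl member, and on average the two forming bonds stand at 35% of their change in bond order at the transition state of the methylcarbamoyl member.

The remaining question is how evenly the two new bonds change within each of the five members. In rising order of the synchronicity at the transition state: the formyl member, 0.59; the methoxycarbonyl member, 0.71, and the dimethylcarbamoyl member, 0.73, and the carbamoyl member, 0.76, and the methylcarbamoyl member, 0.76, about the same.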